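The azide `COC(=O)[N:4]=[N+:9]=[N-:5]` carries a methoxycarbonyl group on N4, the nitrogen at the inner end of its three-nitrogen chain; N9 stands in the middle of that chain, and N5 at its free end has no substituent. The alkyne `COC(OC)[C:8]#[CH:2]` has a hydrogen on C2, and C8 carries a carbon with two methoxy groups and one hydrogen, so the two ends of the triple bond differ in what they carry. The drawing of the product, `COC(=O)[n:4]1[n:9][n:5][cH:2][c:8]1C(OC)OC`, links the two molecules at two places: N4-C8 forms and N5-C2 forms. The methoxycarbonyl group remains on N4, and the carbon with its two methoxy groups remains on C8, so in the drawn product these two substituents stand on neighbouring ring atoms. The hydrogen remains on C2, which is bonded to N5 in the new ring. The product as drawn contains a five-membered ring. Its members, in order round the ring, are N4, N9, N5, C2 and C8. As drawn, N9-N5 is a double bond in the azide and C8-C2 a triple bond in the alkyne; the atoms of N9-N5 stay bonded in the ring, and so do those of C8-C2.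

The step drawn here, read from left to right, is a 1,3-dipolar cycloaddition of an azide to an alkyne. The path runs in one stage. In what follows, unless the sentence names something else, read every energy as electronic energy at B3LYP-D3(BJ)/def2-SVP in the gas phase and every barrier as measured from the complex of the two partners. For the changing bonds, by bond order is meant the Wiberg bond order in the IAO basis.

The pairs to look at on the path are N4 with C8 and N5 with C2. In the calculation, 25% of the way along the stretch of the path in which the bonds change, the electronic energy at B3LYP-D3(BJ)/def2-SVP in the gas phase lies 19.9 kcal/mol above the complex of the two partners; N4-C8 measures 2.27 Å (bond order 0.19), N5-C2 measures 2.23 Å (0.24).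

Where does the transition state lie? By the calculation, the transition state lies at 32% of the stretch of the path in which the bonds change. How high is the barrier to reach it? The barrier comes out as a barrier of 20.4 kcal/mol in electronic energy above the complex of the two partners at B3LYP-D3(BJ)/def2-SVP in the gas phase. Beside it stands a barrier of 24.1 kcal/mol in electronic energy above the complex of the two partners at ωB97M-V/def2-TZVP//B3LYP-D3(BJ)/def2-SVP in the gas phase. How far have the two forming bonds come at the transition state, counted in bond order? In the computed structure, the two forming bonds have made 23% of their change in bond order at the transition state, on average: by that measure (under 40% early, over 60% late) it is early; where it lies on the way, in per cent of the stretch, is another measure.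

The next place on the path again asks for N4 with C8 and N5 with C2. Along the computed path, 51% of the way along the stretch of the path in which the bonds change, the electronic energy at B3LYP-D3(BJ)/def2-SVP in the gas phase lies 14.5 kcal/mol above the complex of the two partners; N4-C8 measures 2.04 Å (bond order 0.48), N5-C2 measures 1.87 Å (0.64). For scale, the point at 51% of that stretch is not the path's end: its energy stands 74.8 kcal/mol above the minimum at the product end of the path. The calculation finds a reaction energy of -60.3 kcal/mol in electronic energy between the minima at the two ends of the path at B3LYP-D3(BJ)/def2-SVP in the gas phase.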